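Bonds to make and break, read off the labels in `O=[C:1]=[C:3](Cl)Cl.CC(C)(c1ccco1)[C:6]#[CH:9]>>CC(C)(c1ccco1)[C:6]1=[CH:9][C:3](Cl)(Cl)[C:1]1=O`: C3-C9 forms and C1-C6 forms, and these are the two new bonds. C3-C1 drops to a single bond. C6-C9 is triple on the left and double on the right. So C1, C3, C9 and C6 end up linked in a ring. C1 keeps its double bond to oxygen, and C3 keeps both chlorines. C9 is the alkyne end, the one carrying the hydrogen. C6 is joined to the carbon that bears two methyl groups and the furan ring, and nothing in that substituent changes as drawn.

As drawn, from left to right, this step is a [2+2] cycloaddition of a ketene with an alkyne to a cyclobutenone.

Now the questions for these notes. How high is the barrier of this step? From which starting point is it counted? What happens to the number when the level of theory changes on the same structures? And what does a continuum solvent do to it? All the barriers below belong to one and the same saddle point, and I want to keep that in mind when I come back to this.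

Unless something else is named, barriers are counted from the separated molecules and given in electronic energy, in the gas phase, at ωB97M-V/def2-TZVP//B3LYP-D3(BJ)/def2-SVP. On that convention the step has a barrier of 16.9 kcal/mol above the separated molecules, in electronic energy at ωB97M-V/def2-TZVP//B3LYP-D3(BJ)/def2-SVP in the gas phase.

The two partners also form a complex, and that minimum at the reactant end of the path is a starting point of its own. From there the same saddle point has a barrier of 22.5 kcal/mol above the complex of the two partners, in electronic energy at ωB97M-V/def2-TZVP//B3LYP-D3(BJ)/def2-SVP in the gas phase.

How far apart do the two zeros lie at the level of the geometry? Counted from the complex of the two partners the barrier in electronic energy at B3LYP-D3(BJ)/def2-SVP in the gas phase is 8.3 kcal/mol higher than counted from the separated molecules. Keep basis-set superposition in mind: with a double-zeta basis, partners that sit close use each other's basis functions, so the complex and the saddle point both come out a few kcal/mol too low relative to the separated molecules.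

Next comes the level of theory, with the structures left alone. The barrier in electronic energy above the separated molecules in the gas phase, always with the saddle point and the minima on both sides as optimised at B3LYP-D3(BJ)/def2-SVP, comes to 9.2 kcal/mol at B3LYP-D3(BJ)/def2-SVP, 8.2 kcal/mol at B3LYP-D3(BJ)/6-31G(d), 13.7 kcal/mol at B3LYP-D3(BJ)/def2-TZVP and 16.9 kcal/mol at ωB97M-V/def2-TZVP. Taking the basis set step on its own, in electronic energy in the gas phase, the change from B3LYP-D3(BJ)/def2-SVP to B3LYP-D3(BJ)/def2-TZVP//B3LYP-D3(BJ)/def2-SVP raises the barrier, counted from the separated molecules, by 4.5 kcal/mol.

Solvent comes last. For the first solvent, going from the gas phase to a conductor-like polarizable continuum model of acetonitrile at B3LYP-D3(BJ)/def2-SVP, in electronic energy, lowers the barrier, counted from the separated molecules, by 3.0 kcal/mol, and going from the gas phase to the SMD (solvation model based on density) continuum model of acetonitrile at B3LYP-D3(BJ)/def2-SVP, in electronic energy, lowers the barrier, counted from the separated molecules, by 3.5 kcal/mol. Then the second solvent: going from the gas phase to a conductor-like polarizable continuum model of toluene at B3LYP-D3(BJ)/def2-SVP, in electronic energy, lowers the barrier, counted from the separated molecules, by 1.5 kcal/mol, and going from the gas phase to the SMD (solvation model based on density) continuum model of toluene at B3LYP-D3(BJ)/def2-SVP, in electronic energy, lowers the barrier, counted from the separated molecules, by 1.4 kcal/mol.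

Where does the step lead, once the ring is closed? The step shows a reaction energy that comes to -51.0 kcal/mol between the minima at the two ends of the path, in electronic energy at B3LYP-D3(BJ)/def2-SVP in the gas phase. The path has a reaction energy that comes to -51.1 kcal/mol between the minima at the two ends of the path, in electronic energy at ωB97M-V/def2-TZVP//B3LYP-D3(BJ)/def2-SVP in the gas phase.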